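Start with the groups you can read off `N[C:9](C(O)C[CH3:3])=[O:4]>>N[C:9]1([OH:4])C(O)C[CH2:3]1`: at one end of a four-carbon chain stands the amide group, with C9 carrying the amino group and a double bond to O4, and at the other end stands the methyl carbon C3, which carries H3.

By its class are meant the steps of two public data sets, computed anew, that share its pattern of bonds formed, broken and changed in order between the same elements.

What lies between the two reacting ends? The carbon next to C9 bears a hydroxyl group and one hydrogen, and the carbon beyond it is a methylene group joined to C3. Neither of these two carbons has a bond on the list of changes, and the amino group on C9 keeps its bond as well. How many molecules take part? One: reactant and product are isomers, you can count the same atoms on both sides, and neither structure carries a formal charge as drawn. The reactant is an open chain with no ring.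

Now, what has to change? Take the bonds one at a time. C3-H3 breaks. H3 ends up on O4, where the new O4-H3 bond forms. C3-C9 forms too, a new carbon-carbon bond between the two ends of the chain. C9-O4 drops to a single bond. And the saddle point? There the reacting atoms C3, H3, O4 and C9 form a ring of four atoms.

What is new in `N[C:9]1([OH:4])[CH2:3]CC1O`? It has a ring of four carbons. C9 now bears the amino group and a hydroxyl group made from O4 and the former H3, and C3 is now a methylene group of the ring.

Electronic energies in the gas phase, barriers from the minimum at the reactant end of the path; both levels on geometries from B3LYP-D3(BJ)/def2-SVP.

From B3LYP/def2-SVP to B3LYP-D3(BJ)/def2-SVP this step's barrier goes from 86.0 kcal/mol to 85.2 kcal/mol: by -0.8 kcal/mol.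

The 95 steps of its class computed alike show -0.5 kcal/mol in the median for that change, eight of ten between -1.4 kcal/mol and 0.0 kcal/mol: this step lies inside that span.

A small median move, -0.5 kcal/mol: what counts on a next step of this class computed alike is the allowance, 0.9 kcal/mol around the barrier at B3LYP/def2-SVP with the median added: it held in eight of ten or more of these steps.

On this step itself 86.0 kcal/mol with the median added gives 85.5 kcal/mol, 0.3 kcal/mol from the 85.2 kcal/mol at B3LYP-D3(BJ)/def2-SVP: within that allowance; with nothing added the two barriers lie 0.8 kcal/mol apart; this step is one of the 95 steps counted.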